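What has to happen to the ring atoms in `C[c:4]1[n:9][n:8](-c2cccc(-c3ncco3)c2)[c:6](=O)[o:3]1>>C[C:4]#[N+:9][N-:8]c1cccc(-c2ncco2)c1.O=[C:6]=[O:3]`?

C4-O3 and N8-C6 are the two bonds that have to break, and this step makes no new bond between atoms that were apart. The step drawn here, read from left to right, is a loss of carbon dioxide from a 1,3,4-oxadiazol-2(3H)-one to a nitrile imine.

Start with the reactant, `C[c:4]1[n:9][n:8](-c2cccc(-c3ncco3)c2)[c:6](=O)[o:3]1`. Its five-membered ring runs O3, C4, N9, N8, C6 and back to O3. C4 carries a methyl group and is joined to N9 and O3. C6 is the carbonyl carbon of the ring: it carries an unlabelled oxygen outside the ring and is joined to O3 and N8. N9 has only its two ring neighbours, C4 and N8. N8 carries a benzene ring, and that benzene ring bears, meta to N8, an oxazole ring joined through the carbon between its oxygen and its nitrogen. The benzene and oxazole rings stand unchanged on both sides of the arrow.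

Now take the changes at each end of the ring. With C4-O3 broken, C4 keeps N9 and the methyl group, and C4-N9 rises to a triple bond. With N8-C6 broken, C6 keeps O3 and its outer oxygen, and C6-O3 rises to a double bond.

The ring is gone, and two molecules stand in its place. `C[C:4]#[N+:9][N-:8]c1cccc(-c2ncco2)c1` is an open chain: methyl group, C4, N9, N8 and the substituted benzene ring in sequence, with a formal positive charge on N9 and a formal negative charge on N8. `O=[C:6]=[O:3]` is carbon dioxide, with C6 between two doubly bonded oxygens, O3 among them.

In this class one molecule passes through the saddle point; level, geometries and harmonic frequencies: B3LYP-D3(BJ)/def2-SVP, gas phase; both barriers count from the reactant at its lowest located minimum. The energy that vibrations keep at absolute zero, the zero-point energy, differs between starting point and saddle point: that difference is added. A correction of -3.6 kcal/mol leads from 53.5 kcal/mol in electronic energy to 49.9 kcal/mol with zero-point energy. In the 83 reactions counted for this class the median correction is -3.3 kcal/mol, four in five from -3.6 kcal/mol to -3.0 kcal/mol. For a further reaction of the class: its electronic barrier less 3.3 kcal/mol, margin 0.3 kcal/mol: enough in at least four of five counted reactions. What the median correction gives here, 50.2 kcal/mol, misses the computed 49.9 kcal/mol by 0.3 kcal/mol: inside the margin.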